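The reactant end of the path holds two separate molecules, `COC(=O)[N-:7][N+:2](C)=[CH2:5]` and `C[C:4]#[C:1]C(F)F`, and every bond in them stands as drawn. The step to follow is `COC(=O)[N-:7][N+:2](C)=[CH2:5].C[C:4]#[C:1]C(F)F>>COC(=O)[N:7]1[N:2](C)[CH2:5][C:4](C)=[C:1]1C(F)F`.

In the molecule with two nitrogens, N2 carries the positive formal charge, a methyl group and a double bond to the methylene carbon C5. Its neighbour N7 carries the negative formal charge and the ester group. N7, N2 and C5 make a chain of three atoms, with a formal charge on each of the two nitrogens. In the other molecule a triple bond joins C4 and C1; C4 bears a methyl group and C1 bears a difluoromethyl group.

Set the two sides of the drawing against each other, and two bonds form: C5-C4 and N7-C1. C5-N2 drops to a single bond. C4-C1 is triple on the left and double on the right, with the methyl group and the difluoromethyl group still on their carbons. N2 keeps its methyl group and N7 its ester group, and both formal charges are gone on the right. The product as drawn holds a five-membered ring. As drawn, from left to right, this step is a 1,3-dipolar cycloaddition of an azomethine imine to an alkyne.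

The atoms to watch are the two ends of the chain, C5 and N7, and the two alkyne carbons, C4 and C1. What follows is electronic energy at B3LYP-D3(BJ)/def2-SVP in the gas phase, with each barrier counted from the complex of the two partners, wherever nothing else is named. Bond orders are Wiberg bond orders in the IAO basis and charges are IAO charges. How far apart do C5 and C4 stand near the start, and N7 and C1? The point at 3% of the stretch of the path in which the bonds change has an electronic energy at B3LYP-D3(BJ)/def2-SVP in the gas phase of 5.4 kcal/mol above the complex of the two partners, with 2.71 Å for C5-C4 (bond order 0.06), 2.59 Å for N7-C1 (0.06).

Where does the transition state lie? The transition state comes at 35% of the stretch of the path in which the bonds change.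

How high does the transition state stand? The calculation gives a barrier that comes to 10.6 kcal/mol in electronic energy above the complex of the two partners at B3LYP-D3(BJ)/def2-SVP in the gas phase. Beside it stands a barrier that comes to 13.3 kcal/mol in electronic energy above the complex of the two partners at ωB97M-V/def2-TZVP//B3LYP-D3(BJ)/def2-SVP in the gas phase.

What share of their way have the two forming bonds covered at the transition state? Early or late is judged here by the bond orders: on average the two forming bonds have come 26% of their way at the transition state (early under 40%, late over 60%), which makes it early; the place on the way, in per cent of the stretch, is a second measure. Along the path the bonds change in one stage.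

What lengths do C5-C4 and N7-C1 reach on the other side of the transition state? The point at 75% of the stretch of the path in which the bonds change has an electronic energy at B3LYP-D3(BJ)/def2-SVP in the gas phase of 13.1 kcal/mol below the complex of the two partners, with 1.61 Å for C5-C4 (bond order 0.89), 1.90 Å for N7-C1 (0.69). From the point at 75% of that stretch the energy has 42.8 kcal/mol yet to fall to the minimum at the product end of the path. The step carries a -55.9 kcal/mol reaction energy in electronic energy between the minima at the two ends of the path at B3LYP-D3(BJ)/def2-SVP in the gas phase.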